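I read the forecaster's first thought as this: the forecaster pictured a shift of the isopropenyl group along a three-carbon unit. Let me set the structures down before I go on. The reactant is `C=[C:6](C)[C:5](=O)/[C:4](O)=[CH:1]\N`. The product is `C=[C:6](C)[CH:1](N)[C:4](O)=[C:5]=O`. In the reactant C6 is bonded to C5. In the product C6 is bonded to C1. So C5-C6 breaks and C6-C1 forms. C4 sits between C5 and C1, so the reacting atoms C6, C5, C4 and C1 make a ring of four atoms at the saddle point. In the drawn structures C5-C4 rises to a double bond. C4-C1 drops to a single bond. Good. That is all I can read off the drawings.

Now the forecaster's reasoning. The forecaster reasoned that one sigma bond breaks and one forms, so that C6 would be held weakly by both carbons at once. Both partial bonds should therefore be stretched, it thought. The forecaster judged such a shift to be electronically disfavoured. It reasoned that a trigonal alkene carbon could not easily invert, so the barrier should lie in the range of forbidden thermal shifts. The forecaster thought that the isopropenyl group might stabilise the partly detached C6. It reasoned that the amino lone pair could donate toward C4 and C5, and that this would temper the barrier. For the position of the transition state, the forecaster guessed central.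

I move to the calculation, geometry to begin with. The saddle point shows lengths of 1.92 Å for C6-C1 and 1.83 Å for C5-C6 at the transition state. I need a convention for what comes next: charges are IAO charges and bond orders are Wiberg bond orders in the IAO basis, at B3LYP-D3(BJ)/def2-SVP on the data set's geometries. The calculation gives C6-C1 with a bond order of 0.50 at the transition state and C5-C6 with a bond order of 0.51. The other two sides of the ring are C5-C4 with a bond order of 1.42 and C4-C1 with a bond order of 1.09. On how far each has come: C6-C1 stands at 51% of its change in bond order, and C5-C6 stands at 48% of its change in bond order. As a single figure, on average the two forming and breaking bonds stand at 50% of their change in bond order.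

Now I need energies, and their convention: the level is B3LYP-D3/TZVP in the gas phase and the energies are given in electronic energy, unless something else is named; a barrier is counted from the reactant as the data set optimised it on its own. The energies are the RGD1 data set's own, at B3LYP-D3/TZVP; the set assigned the saddle point to this reaction with a trained classifier and reports no path followed from it at a DFT level; bond orders and charges are ours, at B3LYP-D3(BJ)/def2-SVP on the data set's geometries. The calculation gives a 67.1 kcal/mol barrier in electronic energy at B3LYP-D3/TZVP in the gas phase (above the reactant as the data set optimised it on its own). Between the two sides it gives a reaction energy of 26.2 kcal/mol in electronic energy at B3LYP-D3/TZVP in the gas phase (between the molecules of the two sides, each as the data set optimised it on its own). For the way back it gives a 40.9 kcal/mol reverse barrier in electronic energy at B3LYP-D3/TZVP in the gas phase (above the product as the data set optimised it on its own).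

Now I go guess by guess. On the height: the blind forecast of 52.0 kcal/mol for the barrier in electronic energy at B3LYP-D3/TZVP in the gas phase (above the reactant as the data set optimised it on its own) came out 15.1 kcal/mol too low. On the forming bond: the blind forecast of 2.20 Å for C6-C1 at the transition state came out 0.28 Å too long. On the breaking bond: the forecast of 2.15 Å for C5-C6 came out 0.32 Å too long. On the look of the transition state: the blind forecast that the transition state would be central holds: the saddle point is central.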